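`C[Si](C)(C)[C:6](=[O:9])[CH:7]=[C:1]=[O:3].[CH:5]#[CH:10]`

One position varies in this series: the group on C6, the carbon that carries O9 in the starting molecule. Four groups are tried there: trimethylsilyl, pentafluorophenyl, methyl and 4-acetylphenyl. Every member has acetylene, `C#C`, as its partner. What do the four members share, and what does the group on C6 alter in the step they have in common?

The trimethylsilyl member, drawn with its reacting atoms labelled, shows the common reaction: `C[Si](C)(C)[C:6](=[O:9])[CH:7]=[C:1]=[O:3].[CH:5]#[CH:10]>>C[Si](C)(C)[c:6]1[o:9][cH:5][cH:10][c:1](=[O:3])[cH:7]1`. O9 and C1 are the two ends of the chain O9, C6, C7, C1, and the two carbons of acetylene, C5 and C10, bridge those ends. Two bonds form, O9-C5 and C1-C10, and none breaks. O3 stays on C1 as a carbonyl oxygen outside the new ring. The ring of each product as drawn has six atoms, five carbons and one oxygen.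

What differs, and where does it sit? Each group is bonded directly to C6, an atom of the new ring. The atom through which a group is attached lies one bond from C6, two bonds from O9 and three bonds from C1. Neither C5 nor C10 carries anything but hydrogen in any member. The trimethylsilyl member, `C[Si](C)(C)[C:6](=[O:9])[CH:7]=[C:1]=[O:3]`, is attached through silicon. The other three are attached through carbon. In the methyl member, `C[C:6](=[O:9])[CH:7]=[C:1]=[O:3]`, that carbon bears three hydrogens. In the remaining two it belongs to a benzene ring: `[O:3]=[C:1]=[CH:7][C:6](=[O:9])c1c(F)c(F)c(F)c(F)c1F` has fluorine on all five free ring positions, and `CC(=O)c1ccc([C:6](=[O:9])[CH:7]=[C:1]=[O:3])cc1` has an acetyl group para to the ring carbon bonded to C6. As drawn, then, there are three kinds of attachment: through silicon, through a methyl carbon and through a ring carbon.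

How high is the climb for each group? What follows is electronic energy at ωB97M-V/def2-TZVP on geometries from B3LYP-D3(BJ)/def2-SVP in the gas phase wherever nothing else is named, with each barrier counted from the separated molecules. The four barriers fall into two pairs. In one pair, the barrier in electronic energy above the separated molecules at ωB97M-V/def2-TZVP//B3LYP-D3(BJ)/def2-SVP in the gas phase for the trimethylsilyl member, 21.7 kcal/mol, and that for the pentafluorophenyl member, 21.7 kcal/mol, are about the same. In the other, the barrier in electronic energy above the separated molecules at ωB97M-V/def2-TZVP//B3LYP-D3(BJ)/def2-SVP in the gas phase for the methyl member, 22.8 kcal/mol, and that for the 4-acetylphenyl member, 22.5 kcal/mol, are about the same. The series as a whole covers a range of 1.1 kcal/mol between the lowest and the highest value of the barrier in electronic energy above the separated molecules at ωB97M-V/def2-TZVP//B3LYP-D3(BJ)/def2-SVP in the gas phase in the series. The energies of the geometry optimisations themselves give a range of 0.9 kcal/mol between the lowest and the highest value of the barrier in electronic energy above the separated molecules at B3LYP-D3(BJ)/def2-SVP in the gas phase in the series.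

Which other quantity changes from member to member beside the barrier? Take the energy of the whole reaction, from the open starting molecules to the closed ring. In rising order of the reaction energy in electronic energy between the separate, relaxed molecules of the two sides at ωB97M-V/def2-TZVP//B3LYP-D3(BJ)/def2-SVP in the gas phase: the trimethylsilyl member, -62.5 kcal/mol; the methyl member, -58.1 kcal/mol, and the pentafluorophenyl member, -57.7 kcal/mol, and the 4-acetylphenyl member, -57.1 kcal/mol, about the same.

Now the geometry of the saddle point. How close have the reacting atoms come at the two new contacts? For the contact between the ketene carbon and acetylene, in rising order of the length of C1-C10 at the transition state: the pentafluorophenyl member, 2.07 Å, and the 4-acetylphenyl member, 2.08 Å, about the same; the methyl member, 2.12 Å, and the trimethylsilyl member, 2.14 Å, about the same. The contact at the oxygen is the other one to read. The optimised structures have O9-C5 measuring 2.19 Å at the transition state of the pentafluorophenyl member and O9-C5 measuring 2.18 Å at the transition state of the 4-acetylphenyl member. The remaining two members show O9-C5 measuring 2.18 Å at the transition state of the methyl member and O9-C5 measuring 2.17 Å at the transition state of the trimethylsilyl member.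

Distances alone leave open how much of each bond already exists. From here on, charges are IAO charges and bond orders are Wiberg bond orders in the IAO basis, at B3LYP-D3(BJ)/def2-SVP. Where do the four saddle points stand on the way from the reactants to the ring? The transition state is early in all four members. How far has each new bond come, member by member? In the structure with silicon on C6, O9-C5 has covered 17% of the way to its product bond order at the transition state of the trimethylsilyl member, and C1-C10 has covered 27% of the way to its product bond order. With the methyl carbon in that place, O9-C5 has covered 17% of the way to its product bond order at the transition state of the methyl member, and C1-C10 has covered 29% of the way to its product bond order. The two benzene rings remain. O9-C5 has covered 16% of the way to its product bond order at the transition state of the 4-acetylphenyl member, and C1-C10 has covered 31% of the way to its product bond order. O9-C5 has covered 16% of the way to its product bond order at the transition state of the pentafluorophenyl member, and C1-C10 has covered 32% of the way to its product bond order. At the transition state of the pentafluorophenyl member, C1-C10 is further along than O9-C5.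

One last question concerns the acetylene carbon that meets C1. What charge does C10 carry at the saddle point in each member? The calculation places -0.26 e on C10 at the transition state of the trimethylsilyl member and -0.26 e on C10 at the transition state of the methyl member. The groups attached through a benzene ring come with -0.24 e on C10 at the transition state of the pentafluorophenyl member and -0.25 e on C10 at the transition state of the 4-acetylphenyl member.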